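Notes for later, on a small ring with a fluorine on it. Read the reactant carefully: `CC[C@:4]1(F)[CH:9]=[CH:7][C:3]1=O` is a four-membered ring with a carbonyl group in it and one ring double bond. The ring atoms run C3, C4, C9, C7 and back to C3. C4 is the carbon with the substituents: it carries a fluorine and an ethyl group, and it has no hydrogen. Its neighbour C3 is the carbonyl carbon with its oxygen. On the other side of C4 stands C9, which shares the ring double bond with C7, and each of these two carries one hydrogen. So the fluorine and the ethyl group sit on one end of C3-C4, and the oxygen sits on the other end.

The product `CC/[C:4](F)=[CH:9]\[CH:7]=[C:3]=O` is an open chain. C3-C4 breaks. C3-C7 rises to a double bond, C9-C4 rises to a double bond, and C7-C9 drops to a single bond. C3 keeps its oxygen, and C4 keeps the fluorine and the ethyl group. As drawn, from left to right, this step is an electrocyclic ring opening of a cyclobutenone to a vinylketene.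

From the structures one would expect a pericyclic, concerted process. The forecaster expected a single transition state because only one bond would break and no new sigma bond would form. It expected the bond stretching, the ring torsion and the electronic reorganization to run as one coupled motion with no plateau in between. The forecaster concluded that the path would run in one stage.

The forecaster reasoned that the fluorine on C4 would rotate outward and that the ethyl group would rotate inward. It thought the lone pairs of an outward fluorine could feed the breaking bond and lower the barrier. The inward ethyl group should cost some energy. Opening the four-membered ring should also help to keep the barrier moderate. The forecaster judged that the barrier should come out below that of the parent cyclobutenone.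

The forecaster pictured C3-C4 as stretched at the transition state with the new double bonds still incomplete. It expected the step to be only mildly exothermic or near thermoneutral. The forecaster concluded that the transition state would be central rather than clearly early or late.

Now the path itself, followed from the ring end. Two conventions go in here. Unless something else is named, an energy here is an electronic energy at B3LYP-D3(BJ)/def2-SVP in the gas phase, and a barrier is counted from the minimum at the reactant end of the path. The bond orders are of Wiberg's kind, in the IAO basis.

The bond to keep an eye on all the way is C3-C4, the only one that breaks. How long is it, and what is its bond order, near the reactant end of the stretch? 3% into the stretch of the path in which the bonds change, the electronic energy at B3LYP-D3(BJ)/def2-SVP in the gas phase stands at 5.2 kcal/mol above the minimum at the reactant end of the path; C3-C4 is 1.66 Å long (bond order 0.83).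

Next stop is the top of the climb. Where along the stretch does it stand? The transition state lies at 64% of the stretch of the path in which the bonds change. The calculation assigns that saddle point a barrier of 24.7 kcal/mol in electronic energy above the minimum at the reactant end of the path at B3LYP-D3(BJ)/def2-SVP in the gas phase. Another method gives the same saddle point a barrier of 28.5 kcal/mol in electronic energy above the minimum at the reactant end of the path at ωB97M-V/def2-TZVP//B3LYP-D3(BJ)/def2-SVP in the gas phase. For the height, the blind forecast of 26.0 kcal/mol for the barrier in electronic energy above the minimum at the reactant end of the path at B3LYP-D3(BJ)/def2-SVP in the gas phase lies 1.3 kcal/mol over the calculated value and counts as a hit.

What does C3-C4 look like up there? 64% into the stretch of the path in which the bonds change, the electronic energy at B3LYP-D3(BJ)/def2-SVP in the gas phase stands at 24.7 kcal/mol above the minimum at the reactant end of the path; C3-C4 is 2.10 Å long (bond order 0.39). And where along the stretch does that bond reach its halfway mark? C3-C4 is half changed at 58% of the stretch of the path in which the bonds change. On the placing of the saddle point: the blind forecast that the transition state would be central holds: judged by how far the bond changes have come, the transition state is central. The forecast that the path would run in one stage holds: the path runs in one stage.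

Past the top, the thing to look at is the same bond, close to the other edge of the stretch. 96% into the stretch of the path in which the bonds change, the electronic energy at B3LYP-D3(BJ)/def2-SVP in the gas phase stands at 14.5 kcal/mol above the minimum at the reactant end of the path; C3-C4 is 2.42 Å long (bond order 0.11). At 96% of that stretch the path is not yet at its end: the energy there lies 20.4 kcal/mol above the minimum at the product end of the path. The calculation puts the whole step at a reaction energy of -5.9 kcal/mol in electronic energy between the minima at the two ends of the path at B3LYP-D3(BJ)/def2-SVP in the gas phase.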